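Notes to self on the ring closure of `C/[CH:6]=[C:7](O)\[C:1](N)=[CH:3]/N` to `C[C@@H:6]1[C:7](O)=[C:1](N)[C@H:3]1N`.

Bonds that change: C3-C6 forms, and that is the one new bond in the drawing. C7-C6 drops to a single bond, C7-C1 rises to a double bond, C1-C3 drops to a single bond. C6, C7, C1 and C3 are a chain of four carbons in the reactant, so joining its two ends closes a ring of four atoms, and those same four atoms are the ring of the transition state. Substituents, read off the labelled structure: C6 carries the methyl group, C7 the hydroxyl group, C1 an amino group, C3 the other amino group. In the product C6 and C3 are both stereocentres, and the double bond sits between the carbon with the hydroxyl group and the carbon with the amino group.

Questions I want answered while walking along the path. How far apart are C3 and C6 at the start of the stretch where the bonds change, and what does the energy look like there? Where on that stretch does the transition state lie? How high is the top? What is left to do at the end of the stretch?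

Conventions, once: the bond orders are of Wiberg's kind, in the IAO basis. For the energies, the level is B3LYP-D3(BJ)/def2-SVP in the gas phase and the energies are given in electronic energy, unless something else is named; a barrier is counted from the minimum at the reactant end of the path.

Start at the reactant end and look at the gap between the two chain ends. The calculation gives that at 2% of the stretch of the path in which the bonds change the electronic energy at B3LYP-D3(BJ)/def2-SVP in the gas phase is 24.4 kcal/mol above the minimum at the reactant end of the path, with C3-C6 at 2.85 Å (bond order 0.10).

Next thing to look at is the shape of the whole path. According to the calculation, the path runs in one stage.

Where is the top? The calculation gives that the transition state comes at 53% of the stretch of the path in which the bonds change. For the molecule there, watch C3-C6 again: at 53% of the stretch of the path in which the bonds change the electronic energy at B3LYP-D3(BJ)/def2-SVP in the gas phase is 48.7 kcal/mol above the minimum at the reactant end of the path, with C3-C6 at 2.32 Å (bond order 0.47). On the new bond itself, the calculation says that C3-C6 is half changed at 54% of the stretch of the path in which the bonds change. As a label for the saddle point, judged by how far the bond changes have come, the transition state is central.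

How high, then? The calculation gives a 48.7 kcal/mol barrier in electronic energy above the minimum at the reactant end of the path at B3LYP-D3(BJ)/def2-SVP in the gas phase. Beside it the calculation gives a 50.9 kcal/mol barrier in electronic energy above the minimum at the reactant end of the path at ωB97M-V/def2-TZVP//B3LYP-D3(BJ)/def2-SVP in the gas phase.

The closing stop is the product end of the stretch, where the thing to check is the length of the ring bond and where the energy stands. The calculation gives that at 100% of the stretch of the path in which the bonds change the electronic energy at B3LYP-D3(BJ)/def2-SVP in the gas phase is 23.6 kcal/mol above the minimum at the reactant end of the path, with C3-C6 at 1.72 Å (bond order 0.87).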